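In `C[C@@H:1]([CH2:7][OH:2])[CH2:6][CH3:3]>>[CH4:3].C[CH:1]=[CH2:6].[O:2]=[CH2:7]`, C3-H2 forms, and O2-H2, C1-C7 and C3-C6 break. That makes one new bond and three lost ones. C7-O2 rises to a double bond, and C6-C1 rises to a double bond. H2 passes from O2 to C3, and the one alcohol ends as methane, propene and formaldehyde. At the saddle point the reacting atoms form a ring of six atoms: H2, O2, C7, C1, C6 and C3.

At which level were the structures found? The saddle point and the minima on both sides were optimised at B3LYP-D3(BJ)/def2-SVP in the gas phase. The two further levels, B3LYP/def2-SVP and M06-2X/def2-TZVP, are single points on those geometries.

What does going to another level do to this barrier? What follows is electronic energy at B3LYP-D3(BJ)/def2-SVP in the gas phase wherever nothing else is named, with each barrier counted from the minimum at the reactant end of the path. Take the level with the same basis set, then the level with another functional and another basis set. Going from B3LYP-D3(BJ)/def2-SVP to B3LYP/def2-SVP//B3LYP-D3(BJ)/def2-SVP, in electronic energy in the gas phase, moves the barrier, counted from the minimum at the reactant end of the path, by 0.1 kcal/mol, which counts as about the same. For the second single point, going from B3LYP-D3(BJ)/def2-SVP to M06-2X/def2-TZVP//B3LYP-D3(BJ)/def2-SVP, in electronic energy in the gas phase, raises the barrier, counted from the minimum at the reactant end of the path, by 7.2 kcal/mol.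

What, then, is the barrier at each level? With the saddle point and the minima on both sides kept as optimised at B3LYP-D3(BJ)/def2-SVP, the barrier in electronic energy above the minimum at the reactant end of the path in the gas phase comes to 90.2 kcal/mol at B3LYP-D3(BJ)/def2-SVP, 90.2 kcal/mol at B3LYP/def2-SVP and 97.4 kcal/mol at M06-2X/def2-TZVP.

One question remains: how do the two ends of the path lie to one another at these levels? At the geometry's own level the calculation arrives at a 32.3 kcal/mol reaction energy in electronic energy between the minima at the two ends of the path at B3LYP-D3(BJ)/def2-SVP in the gas phase. The first single point yields a 29.7 kcal/mol reaction energy in electronic energy between the minima at the two ends of the path at B3LYP/def2-SVP//B3LYP-D3(BJ)/def2-SVP in the gas phase. The second single point yields a 35.3 kcal/mol reaction energy in electronic energy between the minima at the two ends of the path at M06-2X/def2-TZVP//B3LYP-D3(BJ)/def2-SVP in the gas phase.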